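`COC(=O)[c:8]1[cH:1][cH:12][c:2]([O:11][CH2:4]/[CH:5]=[CH:6]/C)[cH:9][cH:10]1`

Look at what sits on the reacting atoms. C2 carries the ether oxygen O11, and O11 carries the methylene carbon C4. C4 is joined to C5, C5 is double-bonded to C6, and C6 bears a methyl group. C12 is the ring carbon next to C2, and it bears a hydrogen. The ester group sits on C8, para to C2. Here is the reaction as drawn: `COC(=O)[c:8]1[cH:1][cH:12][c:2]([O:11][CH2:4]/[CH:5]=[CH:6]/C)[cH:9][cH:10]1>>COC(=O)[C:8]1=[CH:1][C@@H:12]([C@H:6](C)[CH:5]=[CH2:4])[C:2](=[O:11])[CH:9]=[CH:10]1`.

As drawn, from left to right, this step is a Claisen-type [3,3]-sigmatropic rearrangement of an allyl vinyl or allyl aryl ether, sulfide or amine.

The drawing tells you which bonds change: C12-C6 forms and O11-C4 breaks. C5-C6 drops to a single bond, C4-C5 rises to a double bond and C2-O11 rises to a double bond. So C2 becomes a ketone carbon, and C12 carries the new side chain.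

What might you make of that from the structures alone? The forecaster reasoned that losing the benzene ring should make the step costly. It reasoned that the ester group should raise the barrier a little by withdrawing electron density from the ring, and the methyl group on C6 should add a further penalty. The forecaster expected the barrier to stand somewhat above that of an unsubstituted allyl phenyl ether. It reasoned that the transition state should resemble the product, so the forecaster judged it late. The forecaster argued that O11-C4 should stretch ahead of C12-C6 because the departing fragment would be stabilised as an allyl-like unit. It expected one saddle point with no intermediate and thus a single stage.

Now you can follow the path. Here the level is B3LYP-D3(BJ)/def2-SVP in the gas phase, energies are told in electronic energy and a barrier is measured from the minimum at the reactant end of the path, save where something else is named. By bond order is meant the Wiberg bond order in the IAO basis.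

In how many stages does the path run? The blind forecast that the path would run in one stage holds: the path runs in one stage.

Where does the transition state lie? The transition state is reached at 57% of the stretch of the path in which the bonds change. Take C12-C6 and O11-C4 in the calculation: the point at 57% of the stretch of the path in which the bonds change has an electronic energy at B3LYP-D3(BJ)/def2-SVP in the gas phase of 34.2 kcal/mol above the minimum at the reactant end of the path, with 2.24 Å for C12-C6 (bond order 0.35), 2.23 Å for O11-C4 (0.22).

How far have these two bonds got at that point? The blind forecast that the transition state would be late does not hold: the two forming and breaking bonds have made 57% of their change in bond order at the transition state, on average: by that measure (under 40% early, over 60% late) it is central; where it lies on the way, in per cent of the stretch, is another measure.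

And do they change together or one after the other? The blind forecast that O11-C4 would change before C12-C6 along the path holds: along the path C12-C6 lags behind O11-C4. O11-C4 reaches half of its change at 35% of the stretch of the path in which the bonds change; C12-C6 reaches half of its change at 65% of that stretch.

How high is the climb? In the calculation you find a 40.0 kcal/mol barrier at ωB97M-V/def2-TZVP//B3LYP-D3(BJ)/def2-SVP in the gas phase, in electronic energy, above the minimum at the reactant end of the path. The path's own figure is a 34.2 kcal/mol barrier at B3LYP-D3(BJ)/def2-SVP in the gas phase, in electronic energy, above the minimum at the reactant end of the path. The blind forecast of 33.0 kcal/mol for the barrier in electronic energy above the minimum at the reactant end of the path at B3LYP-D3(BJ)/def2-SVP in the gas phase turned out 1.2 kcal/mol too low, which counts as a hit.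

Then turn to C12-C6 and O11-C4 once more: the point at 97% of the stretch of the path in which the bonds change has an electronic energy at B3LYP-D3(BJ)/def2-SVP in the gas phase of 23.0 kcal/mol above the minimum at the reactant end of the path, with 1.69 Å for C12-C6 (bond order 0.83), 2.56 Å for O11-C4 (0.03).

From the point at 97% of that stretch the energy has 5.9 kcal/mol yet to fall to the minimum at the product end of the path. The calculation gives a 17.1 kcal/mol reaction energy at B3LYP-D3(BJ)/def2-SVP in the gas phase, in electronic energy, between the minima at the two ends of the path.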